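A: The bonds at stake belong to this step: `CCC(=O)[C@:7]1(C)[CH:4]=[CH:3][CH2:9][S:6]1(=O)=O>>CCC(=O)/[C:7](C)=[CH:4]/[CH:3]=[CH2:9].O=[S:6]=O`. C7-S6 and C9-S6 break. C7-C4 rises to a double bond, C3-C9 rises to a double bond, and C4-C3 drops to a single bond.

B: So no new pair of atoms gets joined?

A: None. Every carbon-carbon bond of the open chain on the right is already there in the ring on the left.

B: Read the ring for me.

A: It has five members as drawn: S6, C7, C4, C3 and C9. S6 carries two oxygens by double bonds, outside the ring. C4-C3 is the one double bond inside the ring.

B: And the two carbons attached to S6?

A: C9 is a plain methylene. C7 bears a methyl group and a propanoyl group beside its ring bonds to S6 and C4, and it is a stereocentre as drawn. The two bonds at S6 therefore end on two different kinds of carbon.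

B: Does anything happen in the propanoyl group?

A: Nothing as drawn. Its carbonyl carbon stays bonded to C7, and the ketone comes through the step with the same bonds.

B: What is left on each side of the arrow once S6 has gone?

A: S6 leaves with its two oxygens as sulfur dioxide. The carbons C7, C4, C3 and C9 remain as an open chain, a diene whose double bonds are C7-C4 and C3-C9, with the ketone on C7. C7 is no stereocentre on that side.

B: Then the energy: how high is the pass between the ring and the chain?

A: No structure was relaxed in a solvent: each number there rests on single points at the gas-phase geometries and is set against the gas phase; energies are electronic, at B3LYP-D3(BJ)/def2-SVP, the barrier counted from the minimum at the reactant end of the path; 0.5 kcal/mol or less counts as about the same. The calculation gives this step a barrier of 19.2 kcal/mol in the gas phase.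

B: In the conductor-like model acetonitrile raises the barrier by 1.4 kcal/mol and toluene raises it by 0.7 kcal/mol.

A: In SMD acetonitrile raises the barrier by 1.3 kcal/mol and toluene raises it by 0.5 kcal/mol: the second counts as about the same as in the gas phase.

B: For each solvent the two continuum models, the conductor-like one and SMD, give barriers within 0.5 kcal/mol of each other.

A: The charges are IAO charges. The labelled atoms are S6 and the four ring carbons C7, C4, C3 and C9; at them C7-S6 and C9-S6 break, C7-C4 and C3-C9 rise to double bonds, and C4-C3 drops to a single bond.

B: At the transition state the labelled atoms bear 0.63 e less charge, signs aside, than at the reactant end of the path. In every 100 steps computed alike whose labelled atoms bear over 0.10 e less charge, signs aside, at the transition state, acetonitrile in the conductor-like model lowers the barrier in 31, raises it in 32 and leaves it about the same in 37: this step belongs to the 32 with the higher barrier; in SMD acetonitrile raises this step's barrier. B3LYP-D3(BJ)/def2-SVP puts this step's gas-phase barrier too low: on the same geometries ωB97M-V/def2-TZVP gives 33.4 kcal/mol.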